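`C[Si:6](C)(C)[C:9](c1cccc(C#N)c1)=[O:3]>>C[Si:6](C)(C)[O:3][C:9]c1cccc(C#N)c1`

`COc1ccc([C:9](=[O:3])[Si:6](C)(C)C)cc1>>COc1ccc([C:9][O:3][Si:6](C)(C)C)cc1`

As drawn, from left to right, either reaction is a 1,2-shift of silicon from carbon to oxygen in an acylsilane.

The single change between the two structures is the aryl group on C9: the 3-cyanophenyl member carries a benzene ring with a cyano group meta to the ring carbon bonded to C9, and the 4-methoxyphenyl member carries a benzene ring with a methoxy group para to that ring carbon. Every other atom of the drawings is common to both. In each reactant, C9 is double-bonded to O3 and single-bonded to the aryl ring and to Si6, and Si6 bears three methyl groups, which make up a trimethylsilyl group. In both reactions the Si6-O3 bond forms, the Si6-C9 bond breaks, and C9-O3 drops to a single bond. The changed aryl group is attached directly to C9, an atom that loses a bond in this step. The cyano or methoxy substituent on that ring stands further off, with ring atoms between it and C9, and no bond to it changes as drawn. Each product is a siloxycarbene: O3 now stands between Si6 and C9, and C9 holds two bonds, one to O3 and one to the aryl ring.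

The two barriers have one kind of zero: the reactant at its lowest located minimum; the level B3LYP-D3(BJ)/def2-SVP and the gas phase hold for every barrier here; one set of geometries, from B3LYP-D3(BJ)/def2-SVP, serves both kinds of energy, and the harmonic frequencies come from there too; a gap is called only where it is larger than 1.0 kcal/mol; the zero-point-corrected energy is the electronic energy plus the zero-point energy of the harmonic vibrations.

For the 3-cyanophenyl member the barrier in electronic energy is 36.2 kcal/mol, for the 4-methoxyphenyl member it is 34.1 kcal/mol: the two lie 2.1 kcal/mol apart, and the 4-methoxyphenyl member has the lower barrier.

In the zero-point-corrected energy, the 3-cyanophenyl member has a barrier of 35.1 kcal/mol and the 4-methoxyphenyl member one of 33.1 kcal/mol; the 4-methoxyphenyl member's is the lower by 2.0 kcal/mol.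

The 3-cyanophenyl member's barrier moves by -1.1 kcal/mol from electronic energy to the zero-point-corrected energy, the 4-methoxyphenyl member's by -1.0 kcal/mol; the gap, the 4-methoxyphenyl member's barrier less the 3-cyanophenyl member's, goes from -2.1 kcal/mol to -2.0 kcal/mol: a move of 0.1 kcal/mol.

With 98 pairs of 80 reactions of this class counted, barriers move by 1.0 kcal/mol in the median, gaps by 0.1 kcal/mol, each taken without its sign; in eight of ten pairs the gap moves by 0.2 kcal/mol at most; counted over the 60 pairs whose gap is called in electronic energy: the same order in the zero-point-corrected energy in 59, the other order in none, too close to call in 1; this pair is one of those counted.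

Should a further pair of this class come up, the estimate of the gap in the zero-point-corrected energy is the gap in electronic energy, to within 0.2 kcal/mol in eight cases of ten; a barrier by itself moves by 1.0 kcal/mol in the median, at least twice as far as a gap (0.1 kcal/mol); how true the harmonic treatment is lies outside these numbers.

With 0.1 kcal/mol, the move of this pair's gap lies within the 0.2 kcal/mol that eight of ten keep; and the order stands: the lower barrier is the 4-methoxyphenyl member's in electronic energy and in the zero-point-corrected energy.

How often such an estimate holds was counted on some computed cases of the class; for further cases it may hold less often.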